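Which bonds change in the step `C1CC1[N+:2](=[CH2:3])[O-:4].FC(F)(F)[N:1]=[CH2:5]>>FC(F)(F)[N:1]1[CH2:3][N:2](C2CC2)[O:4][CH2:5]1`, and how high is its barrier?

A cyclopropyl group sits on N2, which also bears O4 and is double-bonded to the methylene end C3. A trifluoromethyl group sits on N1, which is double-bonded to the methylene end C5. The step drawn here, read from left to right, is a 1,3-dipolar cycloaddition of a nitrone to an imine.

The nitrone is a neutral molecule with separated formal charges: N2 bears the plus charge and O4 the minus charge. Its three atoms C3, N2 and O4 form a chain, with a double bond between C3 and N2 and a single bond between N2 and O4. The imine offers two atoms, N1 and C5, joined by a double bond. Neither carbon end carries a substituent beyond its two hydrogens, and no bond of the cyclopropyl group or the trifluoromethyl group changes.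

Two bonds form: C3-N1 joins the methylene end of the nitrone to the imine nitrogen, and O4-C5 joins the oxygen to the methylene end of the imine. C3-N2 drops to a single bond, and N1-C5 drops to a single bond. N2-O4 is drawn single on both sides. At the saddle point the reacting atoms form a ring of five atoms, and the shape is exo.

New in the product is a saturated five-membered ring of two nitrogens, one oxygen and two methylene carbons, with both formal charges gone: N2 now bears the cyclopropyl group, C3 and O4, and N1 bears the trifluoromethyl group, C3 and C5.

On geometries from B3LYP-D3(BJ)/def2-SVP throughout: electronic energies in the gas phase, with barriers from the separated molecules. Between B3LYP-D3(BJ)/def2-SVP and ωB97M-V/def2-TZVP this step's barrier moves by +2.1 kcal/mol: from 2.8 kcal/mol to 4.9 kcal/mol. Eight of ten of the 56 steps of its class computed alike show a move between +2.1 kcal/mol and +4.5 kcal/mol, with a median of +3.3 kcal/mol: this step lies at the lower edge of that span. For a next step of this class computed alike: add the class's median to the barrier at B3LYP-D3(BJ)/def2-SVP and allow for 1.2 kcal/mol: in eight of ten or more of these steps the sum lay that near the barrier at ωB97M-V/def2-TZVP. This step's own sum, 6.1 kcal/mol, misses its barrier at ωB97M-V/def2-TZVP by 1.2 kcal/mol: within the allowance; without the median added the miss is 2.1 kcal/mol; this step is one of the 56 steps counted.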